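The bonds to look for in `CC(C)O[C@@H:3]1[CH2:1][CH2:4][C:9]1=O>>CC(C)O[CH:3]=[C:9]=O.[CH2:1]=[CH2:4]` are C3-C1 and C4-C9, and both of them break. The step drawn here, read from left to right, is a [2+2] cycloreversion of a cyclobutanone to a ketene and an alkene. What are you starting from? The reactant `CC(C)O[C@@H:3]1[CH2:1][CH2:4][C:9]1=O` is a cyclobutanone, a four-membered carbon ring. Which atoms carry what? C9 is the carbonyl carbon, with its oxygen doubly bonded. C3, its ring neighbour, is a stereocentre bearing one hydrogen and an isopropoxy group. C1 and C4 are methylene carbons, bonded to each other. And what do you get once C3-C1 and C4-C9 are gone? You get two separate molecules. In the ketene `CC(C)O[CH:3]=[C:9]=O`, C3-C9 rises to a double bond, and C9 now bears two double bonds, one to C3 and one to oxygen. In the ethene `[CH2:1]=[CH2:4]`, C1-C4 rises to a double bond. Gas phase, electronic energies, barriers from the reactant at its lowest located minimum; the geometries come from B3LYP-D3(BJ)/def2-SVP. At B3LYP/def2-SVP this step's barrier is 47.4 kcal/mol, at B3LYP-D3(BJ)/def2-SVP 46.5 kcal/mol: a move by -0.9 kcal/mol. Eight of ten of the 44 steps of its class computed alike show a move between -1.3 kcal/mol and -0.3 kcal/mol, with a median of -0.8 kcal/mol: this step lies inside that span. With the median of the class added, the barrier at B3LYP/def2-SVP met the one at B3LYP-D3(BJ)/def2-SVP within 0.5 kcal/mol in eight of ten or more of the counted steps; the same sum and allowance serve for a next step computed alike. Taken as it is, this step's barrier at B3LYP/def2-SVP misses the one at B3LYP-D3(BJ)/def2-SVP by 0.9 kcal/mol; once the median is added the distance is 0.1 kcal/mol (the sum: 46.6 kcal/mol): within the allowance. This step is one of the 44 steps counted.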